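A: The forecaster saw the two drawn structures, the list of changing bonds, the level and the medium. It saw no number of the calculation. The reactant is `C=[C:9]=[CH:4]N[C:5](C)=[C:7](C)[CH3:3]` and the product is `C=[CH:9][CH:4]1N[C:5]1(C)[C:7](C)=[CH2:3]`.

B: Read the change off the drawings for me.

A: H3 sits on the methyl carbon C3 in the reactant and on C9 in the product. C3-H3 breaks, C9-H3 forms, and C5-C4 forms. The nitrogen is bonded to both C4 and C5, so the new bond closes a ring of three atoms. At the saddle point the reacting atoms C9, C4, C5, C7, C3 and H3 form a ring of six.

B: What did the forecaster make of that small ring?

A: The forecaster reasoned that closing it would be costly and that the nitrogen would give up its conjugation with both unsaturated neighbours. It expected the product to lie above the reactant. The forecaster argued that building the small ring while breaking a strong methyl carbon-hydrogen bond should make the barrier higher than that of an ordinary closure of this kind.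

B: And the look of the transition state?

A: The forecaster inferred that an uphill step should have a product-like, late transition state. It expected C3-H3 to be stretched well past its normal length. The forecaster pictured C5-C4 as well advanced toward a single bond but still long, since it thought that closing the small ring would finish last.

B: Now the geometry at the saddle point.

A: The calculation gives C9-H3 at 1.66 Å and C5-C4 at 1.79 Å and C3-H3 at 1.28 Å at the transition state.

B: How far has each bond come in bond order?

A: A word on the definitions: bond orders are Wiberg bond orders in the IAO basis and charges are IAO charges, at B3LYP-D3(BJ)/def2-SVP on the data set's geometries. On the ring-closing bond, C5-C4 has made 54% of its change in bond order at the transition state. On the hydrogen transfer, C3-H3 has made 35% of its change in bond order, and C9-H3 has made 32% of its change in bond order. Over the set, the three forming and breaking bonds have made 40% of their change in bond order on average.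

B: How do the two ends of the hydrogen transfer stand beside each other?

A: At the transition state, C3-H3 and C9-H3 are about equally far along. Beside the ring closure, C5-C4 is further along than C3-H3 at the transition state. On these bond orders, the forecaster's guess that closing the small ring would come last does not hold.

B: Then the energies. Under which convention?

A: For the energies, what follows is electronic energy at B3LYP-D3/TZVP in the gas phase wherever nothing else is named, with each barrier counted from the reactant as the data set optimised it on its own. The energies are the RGD1 data set's own, at B3LYP-D3/TZVP; the set assigned the saddle point to this reaction with a trained classifier and reports no path followed from it at a DFT level; bond orders and charges are ours, at B3LYP-D3(BJ)/def2-SVP on the data set's geometries. For the forward step the calculation gives a 66.9 kcal/mol barrier in electronic energy at B3LYP-D3/TZVP in the gas phase (above the reactant as the data set optimised it on its own).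

B: And the balance between the two sides?

A: The calculation gives a reaction energy of -0.9 kcal/mol in electronic energy at B3LYP-D3/TZVP in the gas phase (between the molecules of the two sides, each as the data set optimised it on its own). For the way back it gives a 67.8 kcal/mol reverse barrier in electronic energy at B3LYP-D3/TZVP in the gas phase (above the product as the data set optimised it on its own).

B: Take the verdicts item by item. The barrier?

A: On the barrier: the blind forecast of 42.0 kcal/mol for the barrier in electronic energy at B3LYP-D3/TZVP in the gas phase (above the reactant as the data set optimised it on its own) was 24.9 kcal/mol too low.

B: The position of the transition state?

A: On its position: the blind forecast that the transition state would be late does not hold: the transition state is central.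

B: The two lengths?

A: On the ring-closing bond: the blind forecast of 2.05 Å for C5-C4 at the transition state was 0.26 Å too long. On the breaking bond to hydrogen: the forecast of 1.40 Å for C3-H3 was 0.12 Å too long, which counts as a hit.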